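Among the bonds to be made and broken in `CC(=O)c1ccc([C:3]2=[C:9](Cl)[C:5](=[O:10])[C:2](=[O:4])[O:7]2)cc1>>CC(=O)c1ccc([C:3]([C:9](Cl)=[C:5]=[O:10])=[O:7])cc1.[C-:2]#[O+:4]`, O7-C2 and C2-C5 break, and no two atoms that stand apart on the left are joined on the right. The step drawn here, read from left to right, is a loss of carbon monoxide from a furan-2,3-dione to an alpha-oxoketene. The reactant, `CC(=O)c1ccc([C:3]2=[C:9](Cl)[C:5](=[O:10])[C:2](=[O:4])[O:7]2)cc1`, contains a five-membered ring with one ring oxygen atom and two neighbouring carbonyl groups. C2 is the carbon of one of these carbonyl groups, with O4 as its oxygen, and its two ring bonds, to O7 and to C5, are the two that break. C5 is the carbon of the other carbonyl group, with O10 as its oxygen. C3 bears a phenyl ring with an acetyl group in the para position, and C9 bears a chlorine atom; these two ring carbons are joined by the drawn carbon-carbon double bond. With both of its ring bonds gone, C2 stays bonded to O4 alone, in `[C-:2]#[O+:4]`, which is drawn with a triple bond between them, a formal negative charge on C2 and a formal positive charge on O4. The five-membered ring is gone from the other product, `CC(=O)c1ccc([C:3](=[O:7])[C:9](Cl)=[C:5]=[O:10])cc1`. In it O7 is a carbonyl oxygen on C3: O7-C3 rises to a double bond, and C9-C3 drops to a single bond. C5-C9 rises to a double bond, and C9, C5 and O10 make up the ketene unit, with C3 as the carbonyl carbon attached to C9. In this class one molecule becomes two; the geometries, the harmonic frequencies and the energies all come from one level, B3LYP-D3(BJ)/def2-SVP in the gas phase; a reaction energy here is the product side's energy less the reactant side's, taken between the separate, relaxed molecules of the two sides; each species counts as an ideal gas at 1 atm, 298.15 K. In electronic energy the reaction energy is 28.8 kcal/mol, in free energy 13.1 kcal/mol: this step's correction comes to -15.7 kcal/mol. One molecule ends as two, so vibration has turned into free motion: the entropy term alone comes to -13.1 kcal/mol; zero-point energy and thermal enthalpy make up the other -2.6 kcal/mol of the correction. For the 8,144 computed steps of whatever class in which one molecule becomes two, the largest with 24 non-hydrogen atoms, the corrections centre on a median of -15.1 kcal/mol, with four in five between -17.1 kcal/mol and -13.3 kcal/mol; where no class is known, take 15.1 kcal/mol off the electronic reaction energy and keep a margin of 2.0 kcal/mol. The margin is too narrow for some kinds of splitting, though, which take off about 18 kcal/mol. In this class by itself 350 steps are counted: a median correction of -15.7 kcal/mol, with four in five from -16.2 kcal/mol to -14.9 kcal/mol; this step lies inside that range. With the class known, take 15.7 kcal/mol off a further step's electronic reaction energy to get the one in free energy, with a margin of 0.8 kcal/mol, that range's farthest reach from its median; such a margin covers the correction alone and says nothing of how accurate either reaction energy is. On this step, by the count of molecules alone, 28.8 kcal/mol less 15.1 kcal/mol gives 13.7 kcal/mol, 0.6 kcal/mol from the computed 13.1 kcal/mol: inside the count's margin of 2.0 kcal/mol. With the class's median, 28.8 kcal/mol less 15.7 kcal/mol, the estimate for this step, 13.1 kcal/mol, meets the computed value to the tenth; of the two the class's rule lands nearer. On the same geometries the more reliable ωB97M-V/def2-TZVP gives this step an electronic reaction energy of +20.1 kcal/mol.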